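What could the forecaster see? It had the structures and the bonds that change. It had no number from the calculation. I begin with the same drawing, so here is the step: `[CH:3]([c:8]1oc2c([cH:1]1)cc(/C(N)=N/[H])cc2)Cc1ccc(cc1)O[C@H]1CCNC1.[CH2:9]=[CH:7]C(=O)OC>>N1C[C@H](CC1)Oc1ccc(cc1)C[C@H:3]([c:8]1oc2c(cc(/C(=N/[H])N)cc2)[cH:1]1)[CH2:9][CH:7]C(=O)OC`

The change drawn is an attack of a carbon radical on an alkene bearing an acceptor group.

I read the drawing first. C3 carries the unpaired electron and is bonded to C8. C8 and C1 belong to the five-membered ring that holds the oxygen. C9 is the terminal carbon of the methyl acrylate, and C7 bears the ester group. C3-C9 forms. C9-C7 drops to a single bond. In the product the unpaired electron stands on C7.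

Now the forecast, which I retell and do not add to. The forecaster reasoned that the spin on C3 would be spread over the ring system through C8 and C1. It thought this radical would be fairly stabilised. The forecaster expected the ester group to give the new radical on C7 real delocalisation. It judged that the new radical would be less extended than the old one. The forecaster concluded that the step would be only moderately exothermic. It thought polar effects should help the transition state a little. The substituted benzyl group on C3 was thought to slow the approach. The forecaster assumed that attraction between the partners would be partly given up at the transition state. It reasoned that this loss would add to an intrinsic barrier typical of a stabilised benzylic-type radical. The forecaster expected a transition state somewhat later than for reactive alkyl radicals. It judged that the bond-making would remain early. With that it fixed one figure for the barrier and one for the forming bond, the forecaster reasoned.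

I turn to the calculation. I fix the convention: energies are gas-phase electronic energy, measured from the partners' complex.

The source of the geometries and energies is a neural network potential, OrbMol v2.

How high is the climb? The step needs a barrier of 15.4 kcal/mol. The barrier starts from one arrangement and conformer of the partners, and a lower one may exist.

The blind forecast of 12.0 kcal/mol for the barrier lay 3.4 kcal/mol too low.

Next comes a -10.8 kcal/mol reaction energy from the first minimum to the last.

Now the geometry, one bond at a time. For the alkene carbons I set three pictures side by side: a C9-C7 distance of 1.33 Å at the start of the path, a C9-C7 distance of 1.37 Å at the saddle and a C9-C7 distance of 1.48 Å at the path's product end. The link from C3 into the ring gives C8-C3 of length 1.37 Å at the start of the path, a C8-C3 distance of 1.42 Å at the saddle and a C8-C3 distance of 1.49 Å at the path's end. The ring bond beside it gives C8-C1 measuring 1.40 Å in the path's first minimum, a C8-C1 distance of 1.37 Å at the transition state and a C8-C1 distance of 1.35 Å at the product end of the path.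

I keep the new bond for the close. Here I see a C3-C9 distance of 1.55 Å at the path's product end and a C3-C9 distance of 2.17 Å at the saddle.

The guess of 2.27 Å for C3-C9 lay 0.10 Å too long. The potential stands in for ωB97M-V with def2-TZVPD.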